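The forecaster thought at once of an allyl vinyl ether rearranging through a ring of the reacting atoms. The starting material is `C=C(C)OC/C=C/CCC`, and with the reacting atoms labelled it reads `CCC/[CH:2]=[CH:4]/[CH2:7][O:5][C:6](C)=[CH2:3]`. O5 links the allyl carbon C7 to the vinyl carbon C6, and C6 also carries a methyl group and the methylene end C3. On the allyl side, C7 is joined to C4, and C4 is doubly bonded to C2, which carries the propyl chain. The product is the ketone `[CH2:7]=[CH:4][C@@H:2](CCC)[CH2:3][C:6](C)=[O:5]`. Getting there means that C3-C2 forms and O5-C7 breaks. In the drawn structures C6-O5 rises to a double bond, as does C7-C4. On the other side of the ledger, C3-C6 drops to a single bond, and so does C4-C2. The transition state asked about is the boat form, with the reacting atoms in a ring of six.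

The forecaster reasoned that the methyl group on C6 would help the developing carbonyl and would bring the barrier down somewhat. It expected the propyl group on C2 to add some cost to making the new carbon-carbon bond. The forecaster judged that the boat would cost extra over a chair, and that this extra cost would decide where the barrier ends up. On geometry, the forecaster pictured the carbon-oxygen bond stretched while the new carbon-carbon bond would still be long. The forecaster assumed that both bonds would be partly changed at the top of the path. From that it guessed a central transition state.

Now to the optimised saddle point, starting with the new carbon-carbon bond. The geometry there has a C3-C2 distance of 2.41 Å at the transition state, to be set beside a C3-C2 distance of 1.54 Å at the product end of the path. On this distance, the blind forecast of 2.20 Å for C3-C2 at the transition state was 0.21 Å too short. The ether bond starts with an O5-C7 distance of 1.42 Å at the reactant end of the path, and the saddle point has an O5-C7 distance of 1.96 Å at the transition state. The forecast of 1.92 Å for O5-C7 was 0.04 Å too short, which counts as a hit.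

Distances say one thing about how far each bond has come, and bond orders give a second reading. A word on terms: by bond order is meant the Wiberg bond order in the IAO basis, by charge the IAO charge, at B3LYP-D3(BJ)/def2-SVP. In the boat structure, C3-C2 stands at 29% of its change in bond order at the transition state, while O5-C7 stands at 58% of its change in bond order. The four bonds around the rest of the ring can be read in pairs. On the oxygen side there is a bond order of 1.38 for C6-O5, next to a bond order of 1.49 for C3-C6. The allyl side shows a bond order of 1.42 for C7-C4 and a bond order of 1.50 for C4-C2. Oxygen carries -0.34 e on O5 at the reactant end of the path and -0.44 e on O5 at the transition state. For the sequence of events, along the path O5-C7 changes before C3-C2, and along the path the bonds change in one stage. Averaged over the pair, the two forming and breaking bonds have made 44% of their change in bond order on average at the transition state. As to where the saddle point sits on the path, the blind forecast that the transition state would be central holds: this is a central transition state.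

What remains is the energy. The convention comes before any value: the level is ωB97X-D/def2-SVP//B3LYP-D3(BJ)/def2-SVP in the gas phase and the energies are given in electronic energy, unless something else is named; a barrier is counted from the minimum at the reactant end of the path. The rearrangement comes with a -20.1 kcal/mol reaction energy in electronic energy between the minima at the two ends of the path at ωB97X-D/def2-SVP//B3LYP-D3(BJ)/def2-SVP in the gas phase. The choice of method matters for the height of the climb: on the geometries optimised at B3LYP-D3(BJ)/def2-SVP, the saddle point's and those of the minima on both sides, the barrier in electronic energy above the minimum at the reactant end of the path in the gas phase comes to 29.1 kcal/mol at B3LYP-D3(BJ)/def2-SVP, 31.2 kcal/mol at PBE0-D3(BJ)/def2-TZVP, 33.7 kcal/mol at ωB97X-D/6-311+G(d,p), 34.8 kcal/mol at ωB97X-D/def2-TZVP and 36.1 kcal/mol at ωB97X-D/def2-SVP. For the boat barrier, the blind forecast of 36.0 kcal/mol for the barrier in electronic energy above the minimum at the reactant end of the path at ωB97X-D/def2-SVP//B3LYP-D3(BJ)/def2-SVP in the gas phase was 0.1 kcal/mol too low, which counts as a hit.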